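`C[S@@+:6]([CH2:9][CH:1]=[CH2:2])[CH-:5]C#N`

Sulfur S6 carries a methyl group, an allyl group and a carbon bearing a cyano group, as drawn in `C[S@@+:6]([CH2:9][CH:1]=[CH2:2])[CH-:5]C#N>>C[S:6][C@H:5](C#N)[CH2:2][CH:1]=[CH2:9]`. As drawn, from left to right, this step is a [2,3]-sigmatropic rearrangement of an allylic sulfonium or ammonium ylide. The reactant is one molecule with two formal charges: S6 bears the plus charge and its neighbour C5 bears the minus charge, so the molecule as a whole is neutral. C5 carries one hydrogen and the cyano group, besides its bond to sulfur. S6 is drawn with a defined configuration. The allyl group is a chain of three carbons: C9 is the methylene joined to sulfur, C1 is the middle carbon with one hydrogen, and C2 is the methylene end, joined to C1 by the double bond. The methyl group stays on sulfur throughout, and the cyano group stays on C5.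

C2-C5 forms, joining the methylene end of the allyl chain to the carbon that bears the minus charge. C9-S6 breaks, which releases the other end of that chain from sulfur. C1-C9 rises to a double bond and C2-C1 drops to a single bond, so the double bond now lies at the opposite end of the chain.

The product carries no formal charges. Its new carbon-carbon bond makes C5 a carbon with four different groups: hydrogen, the cyano group, sulfur and the allyl chain attached through C2. C5 is drawn with a defined configuration, and S6 now bears just the methyl group and C5, as a neutral sulfide.

Both barriers are electronic energies in the gas phase, counted from the reactant at its lowest located minimum, on geometries from B3LYP-D3(BJ)/def2-SVP. Between M06-2X/def2-TZVP and ωB97M-V/def2-TZVP this step's barrier moves by +1.5 kcal/mol: from 13.2 kcal/mol to 14.7 kcal/mol. For that change the class's median is +1.0 kcal/mol over 31 steps computed alike; eight of ten lie between +0.5 kcal/mol and +1.5 kcal/mol; this step lies at the upper edge of that span. In eight of ten or more of these steps the class's median, added to the barrier at M06-2X/def2-TZVP, gave the barrier at ωB97M-V/def2-TZVP to within 0.5 kcal/mol: on a next step of the class computed alike allow for that much. For this step the sum is 14.2 kcal/mol and the barrier at ωB97M-V/def2-TZVP 14.7 kcal/mol: 0.5 kcal/mol apart, within the allowance; without the median added the miss is 1.5 kcal/mol; this step is itself among the 31 steps counted.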